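`COc1ccc(-[c:8]2[n:5][n:9][n:1](C)[n:2]2)cc1`

A para-methoxyphenyl group sits on C8 and a methyl group sits on N1. The reactant holds a five-membered ring of one carbon and four nitrogens. Around this ring, C8 has N5 and N2 as neighbours, N1 has N9 and N2 as neighbours, and N5 and N9 are joined to each other and carry no group. N2 also carries no group and stands between the two substituted atoms. The step as drawn is `COc1ccc(-[c:8]2[n:5][n:9][n:1](C)[n:2]2)cc1>>COc1ccc([C:8]#[N+:2][N-:1]C)cc1.[N:5]#[N:9]`. The step drawn here, read from left to right, is a loss of dinitrogen from a 2,5-disubstituted tetrazole to a nitrile imine. Two bonds break, C8-N5 and N1-N9, and these are the two ring bonds that tie N5 and N9 to the remaining atoms. N5 and N9 leave as `N#N`, drawn with a triple bond between them. C8, N2 and N1 stay joined in `C[N-:1][N+:2]#[C:8]c1ccc(OC)cc1`, where C8 keeps the para-methoxyphenyl group and N1 keeps the methyl group. In that drawing C8 and N2 share a triple bond, N2 bears a formal positive charge and N1 bears a formal negative charge.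

A blind forecaster would start from these structures alone. The forecaster pictured a single transition state with no intermediate, so the path should run in one stage. A ring of this kind should need strong heating to lose dinitrogen, and the forecaster inferred its figure for the barrier from that. The forecaster mistook N1-N9, an aromatic bond with partial double-bond character, for a plain single bond between two nitrogens, and reasoned that it was the weakest bond of the ring. It reasoned that C8-N5 kept some double-bond character, so N1-N9 should lengthen earlier than C8-N5. The forecaster assumed an uphill step, so the transition state should resemble the product side and come late, with both bonds stretched.

The path can now be followed from its reactant end. What follows is electronic energy at B3LYP-D3(BJ)/def2-SVP in the gas phase wherever nothing else is named, with each barrier counted from the minimum at the reactant end of the path. Bond orders are Wiberg bond orders in the IAO basis. On the climb the eye goes to the two bonds that tie N5 and N9 to the ring, and at 25% of the stretch of the path in which the bonds change the electronic energy at B3LYP-D3(BJ)/def2-SVP in the gas phase is 30.0 kcal/mol above the minimum at the reactant end of the path, with C8-N5 at 1.43 Å (bond order 1.09), N1-N9 at 1.81 Å (0.76).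

The next thing to look at is the summit of the path, the transition state that separates the two ends. The calculation finds a barrier in electronic energy above the minimum at the reactant end of the path at B3LYP-D3(BJ)/def2-SVP in the gas phase that comes to 44.0 kcal/mol. Beside it stands a barrier in electronic energy above the minimum at the reactant end of the path at ωB97M-V/def2-TZVP//B3LYP-D3(BJ)/def2-SVP in the gas phase that comes to 51.4 kcal/mol. The blind forecast of 42.0 kcal/mol for the barrier in electronic energy above the minimum at the reactant end of the path at B3LYP-D3(BJ)/def2-SVP in the gas phase lies 2.0 kcal/mol under the calculated value and counts as a hit.

Where on the path does this summit lie? The transition state comes at 54% of the stretch of the path in which the bonds change. The blind forecast that the transition state would be late holds: judged by how far the bond changes have come, the transition state is late.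

How do the two ring bonds compare in their timing? N1-N9 is half changed at 32% of the stretch of the path in which the bonds change, and C8-N5 is half changed at 47% of that stretch. The blind forecast that N1-N9 would change before C8-N5 along the path has the numbers leaning in its favour: they put N1-N9 ahead, though not by enough on every measure for a firm call. On the shape of the path as a whole, the forecast that the path would run in one stage holds: along the path the bonds change in one stage.

Past the summit the same two ring bonds are worth reading once more, now on the far side of the barrier, and at 97% of the stretch of the path in which the bonds change the electronic energy at B3LYP-D3(BJ)/def2-SVP in the gas phase is 31.6 kcal/mol above the minimum at the reactant end of the path, with C8-N5 at 2.42 Å (bond order 0.09), N1-N9 at 2.54 Å (0.08). The point at 97% of that stretch is not the path's end: its energy stands 6.8 kcal/mol above the minimum at the product end of the path. The step as a whole carries a 24.8 kcal/mol reaction energy in electronic energy between the minima at the two ends of the path at B3LYP-D3(BJ)/def2-SVP in the gas phase.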